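One bond to make and one to break in `c1ccc(CCC[S@H+:7][SiH2-:5])cc1>>c1ccc(CCC[S:7][SiH3:5])cc1`: Si5-H7 forms and S7-H7 breaks. The step drawn here, read from left to right, is a shift of a hydrogen from sulfur to silicon in the Lewis adduct of a silylene with a single thiol molecule, the second half of the insertion into the S-H bond, computed in the gas phase.

Read the drawing from the left. S7 carries a plus charge and has three partners: H7, the silicon Si5, and the end of a three-carbon chain that leads to a phenyl ring. Si5 carries a minus charge and two hydrogens of its own. On the right both charges are gone, Si5 holds three hydrogens, and S7 is bonded to the silicon and the chain. The chain and the ring are drawn alike on both sides.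

What does it cost to carry H7 from S7 to Si5? When I read a barrier in a paper, I look for the level attached to it, and here one set of structures lets me compare. The saddle point and the minima on both sides were optimised at B3LYP-D3(BJ)/def2-SVP in gas phase. B3LYP/def2-SVP and M06-2X/def2-TZVP are single points on those structures. What does taking away the dispersion term do to the barrier? And what does the move to M06-2X/def2-TZVP do to it?

Energies are given in electronic energy at B3LYP-D3(BJ)/def2-SVP in the gas phase and a barrier is counted from the reactant at its lowest located minimum, unless something else is named. Start with the dispersion term: at B3LYP-D3(BJ)/def2-SVP, in electronic energy, the D3(BJ) dispersion term moves the barrier, counted from the reactant at its lowest located minimum, by 0.6 kcal/mol: the two values count as about the same. Next, the second single-point level: from B3LYP-D3(BJ)/def2-SVP to M06-2X/def2-TZVP//B3LYP-D3(BJ)/def2-SVP the barrier, counted from the reactant at its lowest located minimum, rises by 2.7 kcal/mol; both barriers are in electronic energy in the gas phase.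

Now the barriers themselves: level after level on the same structures (the saddle point and the minima on both sides, from B3LYP-D3(BJ)/def2-SVP), the barrier in electronic energy above the reactant at its lowest located minimum in the gas phase reads 15.4 kcal/mol at B3LYP-D3(BJ)/def2-SVP, 14.8 kcal/mol at B3LYP/def2-SVP and 18.1 kcal/mol at M06-2X/def2-TZVP.

The other end of the path is the neutral product, and the balance of the whole step comes in the same order of levels. The calculation gives a reaction energy of -43.3 kcal/mol between the reactant and the product, each at its lowest located minimum, in electronic energy at B3LYP-D3(BJ)/def2-SVP in the gas phase. The first single point comes out with a reaction energy of -43.3 kcal/mol between the reactant and the product, each at its lowest located minimum, in electronic energy at B3LYP/def2-SVP//B3LYP-D3(BJ)/def2-SVP in the gas phase. The second carries a reaction energy of -45.1 kcal/mol between the reactant and the product, each at its lowest located minimum, in electronic energy at M06-2X/def2-TZVP//B3LYP-D3(BJ)/def2-SVP in the gas phase.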